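`FC(F)(F)/[CH:1]=[CH:2]/[O:6][CH2:9][C:3]#[CH:4]>>FC(F)(F)[C@H:1]([CH:4]=[C:3]=[CH2:9])[CH:2]=[O:6]`

`c1ccc(O/[CH:1]=[CH:2]/[O:6][CH2:9][C:3]#[CH:4])cc1>>c1ccc(O[C@@H:1]([CH:4]=[C:3]=[CH2:9])[CH:2]=[O:6])cc1`

Read from left to right, both reactions drawn here are of one class: each is a propargyl Claisen-type [3,3]-sigmatropic rearrangement to an allene.

Both reactions involve the same six reacting atoms, C1, C2, O6, C9, C3 and C4, and in the transition state of each these atoms form a ring of six. Each reactant is an enol ether: O6 is bonded to C2 of the C1-C2 double bond and to the methylene carbon C9, and C9 carries a terminal alkyne, C3-C4. In both reactions the new bond C1-C4 forms and O6-C9 breaks. In the same step C2-O6 rises to a double bond, C9-C3 rises to a double bond, C1-C2 drops to a single bond, and C3-C4 drops from a triple to a double bond. The one group that is changed sits on C1, an atom that gains a bond. In the trifluoromethyl member, C1 is bonded to the carbon of a trifluoromethyl group; in the phenoxy member, it is bonded to the oxygen of a phenoxy group. Each product is an aldehyde, with C2 as its carbonyl carbon and O6 as its oxygen, and also an allene, running from C4 through C3 to the methylene end C9. In each product C1 is a stereocentre bearing one hydrogen, the changed group, C2 and C4.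

The two barriers have one kind of zero: the reactant at its lowest located minimum; all barriers here are electronic energies from one level, B3LYP-D3(BJ)/def2-SVP; gaps of 1.0 kcal/mol or less are left uncalled; no structure is optimised anew in the solvent model: the geometries are the gas-phase ones.

In the gas phase the calculation gives 28.1 kcal/mol for the trifluoromethyl member and 24.0 kcal/mol for the phenoxy member; between the two lies a gap of 4.1 kcal/mol, the phenoxy member being the lower.

For the trifluoromethyl member the barrier in a conductor-like polarizable continuum model of acetonitrile is 29.4 kcal/mol, for the phenoxy member it is 24.8 kcal/mol; between the two lies a gap of 4.6 kcal/mol, the phenoxy member being the lower.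

The trifluoromethyl member's barrier moves by +1.3 kcal/mol from the gas phase to the conductor-like model of acetonitrile, the phenoxy member's by +0.8 kcal/mol; taken as the phenoxy member's barrier less the trifluoromethyl member's, the gap is -4.1 kcal/mol in the gas phase and -4.6 kcal/mol in the conductor-like model of acetonitrile, a move of 0.5 kcal/mol.

With 79 pairs of 54 reactions of this class counted, the median size of a barrier's move is 0.5 kcal/mol, that of a gap's move 0.4 kcal/mol; 0.7 kcal/mol or less holds for eight of ten gaps; among the 64 pairs with a called gap in the gas phase the order is the same in the conductor-like model of acetonitrile for 62, the other way round for none and too close to call for 2; the count holds this pair too.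

Where a further pair of the class comes in, the gap in the gas phase carries over to the conductor-like model of acetonitrile as it is, within 0.7 kcal/mol in eight cases of ten; a barrier by itself moves by 0.5 kcal/mol in the median, more than a gap (0.4 kcal/mol) but less than twice as far; the 0.7 kcal/mol comes from the spread of the gaps' moves and holds nothing of the error of the continuum model.

Worked on this pair: a move of 0.5 kcal/mol, within the 0.7 kcal/mol that eight of ten keep; the phenoxy member has the lower barrier in the gas phase and in the conductor-like model of acetonitrile alike: the order holds.

How often such an estimate holds was counted on some computed cases of the class; for further cases it may hold less often.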